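`CC(=O)O[C@H:4]1[CH:7]=[CH:1][CH2:5][S:3]1(=O)=O`

An acetoxy group sits on C4 in the reactant of `CC(=O)O[C@H:4]1[CH:7]=[CH:1][CH2:5][S:3]1(=O)=O>>CC(=O)O/[CH:4]=[CH:7]/[CH:1]=[CH2:5].O=[S:3]=O`, bound through its ester oxygen; C4 also bears one hydrogen and is a stereogenic centre. The reactant is a five-membered ring of S3, C4, C7, C1 and C5. S3 carries two oxo groups and is bonded to the ring carbons C4 and C5. C5 is a methylene carbon with no substituent. C7 stands next to C4 and C1 next to C5, each of the two bearing one hydrogen, and a double bond joins them. In the reaction, C4-S3 breaks and C5-S3 breaks, and S3 leaves with its two oxygens as sulfur dioxide. C4-C7 rises to a double bond, C1-C5 rises to a double bond, and C7-C1 drops to a single bond. The organic product is an open-chain diene, with its double bond at C4 drawn in the (E) form and a methylene end at C5.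

34 reactions that we have computed ourselves make up a card (a summary in numbers, counted over reactions of one class) of this reaction's class: each is, as drawn, a cheletropic loss of sulfur dioxide from a 3-sulfolene to a diene; these reactions all start from a 3-sulfolene with groups at positions 2 and 3, or 2 and 4, or a 2-substituted or 2,2-disubstituted 3-sulfolene; for each the path counted is the one that forms the new stereogenic double bond in the (E) form. The level is ωB97M-V/def2-TZVP//B3LYP-D3(BJ)/def2-SVP in the gas phase, the energies are electronic, and a barrier counts from the minimum at the reactant end of the path. From 28.8 kcal/mol to 37.3 kcal/mol run the middle eight tenths of the card's barriers; the median of all is 32.2 kcal/mol. On its own members, one left out at a time, the card's estimate errs by 2.6 kcal/mol on the mean and stays within two kcal/mol for 47% of them. Without this reaction in the count the card's median, its estimate, is 32.2 kcal/mol. 29.2 kcal/mol is the barrier from this reaction's own calculation. This reaction's barrier falls inside the span of eight of ten of the card's barriers. At 3.0 kcal/mol too high, the estimate's miss is about as large as the card's mean error of 2.6 kcal/mol. The two breaking bonds go by length on the card: the shorter of each reaction with the shorter ones, the longer with the longer; at the saddle point, in eight of ten of the card's reactions the shorter breaking bond (C5-S3 here) measures between 2.07 Å and 2.28 Å; the card's estimate is 2.16 Å, the calculated length 2.12 Å; in eight of ten of the card's reactions the longer breaking bond (C4-S3 here) measures between 2.40 Å and 2.49 Å; the card's estimate is 2.46 Å, the calculated length 2.43 Å.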